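In `CO[C:9]([CH:2]=[CH2:1])=[CH2:4].CO/[CH:3]=[CH:7]/C=O>>CO[C:9]1=[CH:2][CH2:1][C@H:7](C=O)[C@@H:3](OC)[CH2:4]1`, a methoxy group sits on C9, right beside the methylene end C4, while the other partner carries a methoxy group on C3 and a formyl group on C7. C1 bonds to C7 and C4 bonds to C3, so C1-C7 and C4-C3 form and a six-membered ring closes. C2-C9 rises to a double bond, while C1-C2, C9-C4 and C7-C3 each drop to a single bond. The step drawn here, read from left to right, is a Diels-Alder reaction.

How high should the climb be? From the structures one would expect the methoxy group on C9 to push electron density into the diene. The aldehyde group on C7 should pull density out of the dienophile. The forecaster reasoned that the methoxy group on C3 should work against this pull and weaken the match.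

How much energy should the step release? The forecaster expected strong release from trading pi bonds for sigma bonds. It reasoned that the lost push-pull conjugation of the dienophile and a supposed eclipsing cost of the neighbouring aldehyde and methoxy groups should mute that release somewhat, but it was mistaken about the eclipsing, as these groups are trans on the new ring and do not eclipse each other.

How high is the barrier? Here the level is ωB97M-V/def2-TZVP//B3LYP-D3(BJ)/def2-SVP in the gas phase, energies are told in electronic energy and a barrier is measured from the separated molecules, save where something else is named. The path computed for this step runs through the exo saddle point. The calculation finds a 23.3 kcal/mol barrier at ωB97M-V/def2-TZVP//B3LYP-D3(BJ)/def2-SVP in the gas phase, in electronic energy, above the separated molecules. The blind forecast of 20.0 kcal/mol for the barrier in electronic energy above the separated molecules at ωB97M-V/def2-TZVP//B3LYP-D3(BJ)/def2-SVP in the gas phase proved 3.3 kcal/mol too low.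

Does that number depend on the starting point? The two partners also form a complex, and this second zero gives a 25.7 kcal/mol barrier at ωB97M-V/def2-TZVP//B3LYP-D3(BJ)/def2-SVP in the gas phase, in electronic energy, above the complex of the two partners. The distance between the two zeros can be stated directly. Counted from the complex of the two partners the barrier in electronic energy at B3LYP-D3(BJ)/def2-SVP in the gas phase is 4.9 kcal/mol higher than counted from the separated molecules. One caution: in a basis of this size each partner borrows the other's basis functions once the two are close, which lowers the complex and the transition state by a few kcal/mol against the separated molecules (basis-set superposition).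

How far does the choice of method move the barrier on fixed geometries? On the geometries optimised at B3LYP-D3(BJ)/def2-SVP, the saddle point's and those of the minima on both sides, the barrier in electronic energy above the separated molecules in the gas phase comes to 15.4 kcal/mol at B3LYP-D3(BJ)/def2-SVP, 20.5 kcal/mol at B3LYP-D3(BJ)/def2-TZVP, 18.0 kcal/mol at M06-2X/6-31G(d) and 23.3 kcal/mol at ωB97M-V/def2-TZVP. Read as a shift, with B3LYP-D3(BJ)/def2-SVP as the reference, B3LYP-D3(BJ)/def2-TZVP//B3LYP-D3(BJ)/def2-SVP gives a barrier, counted from the separated molecules, that is 5.1 kcal/mol higher, in electronic energy in the gas phase. In the same way, with B3LYP-D3(BJ)/def2-SVP as the reference, M06-2X/6-31G(d)//B3LYP-D3(BJ)/def2-SVP gives a barrier, counted from the separated molecules, that is 2.6 kcal/mol higher, in electronic energy in the gas phase.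

Where does the step lead? The two sides give a -38.0 kcal/mol reaction energy at ωB97M-V/def2-TZVP//B3LYP-D3(BJ)/def2-SVP in the gas phase, in electronic energy, between the separate, relaxed molecules of the two sides. The blind forecast of -34.0 kcal/mol for the reaction energy in electronic energy between the separate, relaxed molecules of the two sides at ωB97M-V/def2-TZVP//B3LYP-D3(BJ)/def2-SVP in the gas phase proved 4.0 kcal/mol too high. The path itself ends with a -24.9 kcal/mol reaction energy at ωB97M-V/def2-TZVP//B3LYP-D3(BJ)/def2-SVP in the gas phase, in electronic energy, between the minima at the two ends of the path. The same minima show a -20.6 kcal/mol reaction energy at B3LYP-D3(BJ)/def2-SVP in the gas phase, in electronic energy, between the minima at the two ends of the path.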